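Which bonds change? `[Pd+:4]<-1<-2(<-[CH:1](C(=O)[O:8]C)=[CH2:3]2)([c:2]2ccccc2[NH:7]c2nc(ccn2)-c2cc3c(cccc3)s2)<-[P:5](C)(C)CCC[P:6]1(C)C>>[Pd+:4]<-1<-2([C@H:1](C(=O)[O:8]C)[CH2:3][c:2]31ccccc3[NH:7]c1nc(ccn1)-c1cc3c(cccc3)s1)<-[P:5](CCC[P:6]2(C)C)(C)C`. As drawn, C2-C3 forms, Pd4-C3 breaks and Pd4-C2 loosens. As drawn, the step is an insertion of an alkene into a bond between cationic palladium and an aryl carbon. What sits on the metal? The ligands on Pd4 at the start include bis(dimethylphosphino)propane. Besides P5 and P6, Pd4 holds the alkene through C1 and C3 and the aryl ring through C2. C1 carries a methyl ester, with the methyl on O8, and the ring carbon bonded to C2 carries an amine nitrogen with H7, joined to a pyrimidine ring that bears a benzothiophene. The whole is a singly charged cation, computed without a counterion. Both geometries and energies rest on a neural network potential named OrbMol v2. At the start C2 stands across Pd4 from P6, at the end C1 from P5; forms with the ligands rearranged were not examined. The alkene starts in the plane of the other ligands, so no turn from an upright form is in the barrier.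

The forecaster was given the drawing, the kind of step, the method and a note on the starting form, and no number. The forecaster read the step as a migration of the aryl carbon C2 onto the unsubstituted alkene end C3, with the metal keeping C1, the carbon stabilised by the ester carbonyl. It judged that little reorganisation was needed, and that the cationic metal and the electron-poor acrylate would accept the migrating aryl readily, helped by the amino group on the ring. Against this it set the strongly donating phosphine across from C2, which weakened that bond while making the metal less electrophilic, along with the fairly wide bite of the chelate and the twist forced on the ortho group. An amine hydrogen reaching an ester oxygen might ease the saddle point slightly, and on balance it settled on a moderate barrier. It took the reaction to be clearly exothermic, as a carbon-carbon sigma bond replaced the alkene pi bond and C2 partly filled the open site, with the loss of the alkene's hold on the metal offsetting some of this. It placed the saddle point early to central, with Pd4-C2 only modestly stretched as the aryl stayed bridged to the metal.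

How does the step run? At the outset C2-C3 is 2.58 Å, at the top 2.08 Å, at the finish 1.53 Å. Pd4-C2 is 2.07 Å at the outset and 2.14 Å at the top. At the outset Pd4-C3 is 2.37 Å, at the top 2.35 Å, at the finish 2.72 Å. C1-C3 is 1.36 Å at the outset, 1.41 Å at the top and 1.52 Å at the finish. Pd4-C1 runs from 2.16 Å at the top to 2.09 Å at the finish. Pd4-P6 moves from 2.39 Å at the outset to 2.32 Å at the top and to 2.26 Å at the finish. At the outset Pd4-P5 is 2.29 Å, at the top 2.31 Å, at the finish 2.38 Å. H7···O8 is 2.1 Å at the outset, 2.0 Å at the top and 2.0 Å at the finish. C2 stays on Pd4 at the end in a looser hold, drawn as an arrow. And the forecast's geometry? The guess for C2-C3 at the saddle point, 2.05 Å, ended up 0.03 Å too short. The guess for Pd4-C2 at the saddle point, 2.13 Å, came out 0.01 Å too short.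

OrbMol v2 aims to copy ωB97M-V/def2-TZVPD; a small network taught at that level on like steps corrected its electronic energies. The electronic energies hold no zero-point energy. The scale is gas-phase electronic energy, from the first minimum. This step has a barrier that comes to 3.4 kcal/mol. One initial conformer underlies the barrier. The step ends 19.4 kcal/mol below its start, and its finish faces 22.8 kcal/mol for the reverse step. The guess of 14.5 kcal/mol for the barrier proved 11.1 kcal/mol too high. The forecast of -17.0 kcal/mol for the end minus the start turned out 2.4 kcal/mol too high.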